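Groups at the reacting atoms, as drawn in `CC(=O)N[CH2:3][CH2:1][S@@:7](C)=[O:9]>>CC(=O)N[CH:3]=[CH2:1].C[S:7][OH:9]`: the amide nitrogen sits on C3, and the sulfur S7 sits on C1. As drawn, from left to right, this step is a sulfoxide syn elimination. The reactant is one molecule, an acetamide whose nitrogen carries a two-carbon chain: C3 is the methylene next to nitrogen, C1 the methylene next to sulfur. S7 also bears a methyl group and O9, drawn with a double bond, and it is a stereocentre as drawn. Two molecules stand on the right. One is an acetamide whose nitrogen carries a vinyl group, with C3 as the alkene carbon on nitrogen and C1 as the terminal methylene. The other is methanesulfenic acid, where S7 holds a methyl group and a single bond to O9, and O9 carries the former H3. New on the product side is H3-O9. Gone are H3-C3 and C1-S7: H3 passes from C3 to O9. C3-C1 rises to a double bond. The comparison is of electronic energies in the gas phase; the two levels differ in how the energy is computed, not in the structures: the geometries are those of B3LYP-D3(BJ)/def2-SVP; by reaction energy is meant the difference between the separate, relaxed molecules of the two sides. The reaction energy of this step is 15.6 kcal/mol at M06-2X/def2-TZVP, 17.7 kcal/mol at ωB97M-V/def2-TZVP; the shift is +2.1 kcal/mol. Over 87 counted steps of this class, the shift has its median at +1.9 kcal/mol; +1.5 kcal/mol to +2.3 kcal/mol holds eight of ten; this step, one of those counted, lies inside that span. For a further step of this class, add 1.9 kcal/mol to its reaction energy at M06-2X/def2-TZVP to estimate the one at ωB97M-V/def2-TZVP, allowing 0.4 kcal/mol, as far as that span reaches from the median; it is the shift's spread that the margin measures: how near either level comes to the true value is another matter. On this step: 15.6 kcal/mol plus 1.9 kcal/mol gives 17.5 kcal/mol; the value computed at ωB97M-V/def2-TZVP is 17.7 kcal/mol, 0.2 kcal/mol away, inside the margin.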